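What does the path of this reaction look like, and how high is the barrier along it?

Let us start from the drawing: `O=[S@@:3]1[CH2:2][CH:1]=[CH:8][C@H:5](c2ccc(Cl)cc2)[O:4]1>>O=[S:3]=[O:4].Clc1ccc(/[CH:5]=[CH:8]\[CH:1]=[CH2:2])cc1`. On the left is a ring of six atoms, and you can walk round it in this sequence: S3, C2, C1, C8, C5, O4, and back to S3. S3 carries a second oxygen outside the ring, doubly bonded, and it is joined to O4 on one side and to the methylene carbon C2 on the other. C5 carries a hydrogen and the chlorophenyl group, and it is joined to O4 and to C8. C1 and C8 are the two carbons of the ring's double bond, so C2 stands next to that double bond at one end and C5 at the other.

On the right stand two molecules, sulfur dioxide, `O=[S:3]=[O:4]`, and the diene, `[CH2:2]=[CH:1]/[CH:8]=[CH:5]\c1ccc(Cl)cc1`. To get from left to right, two bonds must break: C2-S3 and C5-O4. The four carbons C2, C1, C8 and C5 make up the chain of the diene, with C2 as its methylene end and the chlorophenyl group still on C5. Within that chain, C2-C1 rises to a double bond and C8-C5 rises to a double bond, while C1-C8 drops to a single bond. O4-S3 rises to a double bond, and the unlabelled oxygen on S3 stays doubly bonded on both sides of the arrow.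

The step drawn here, read from left to right, is a retro-hetero-Diels-Alder loss of sulfur dioxide from a sultine to a diene.

For the numbers from here on, what follows is electronic energy at B3LYP-D3(BJ)/def2-SVP in the gas phase wherever nothing else is named, with each barrier counted from the minimum at the reactant end of the path. In the same way, the charges are IAO charges and the bond orders are of Wiberg's kind, in the IAO basis. The path has a single stage.

Where along this path does the transition state lie? The transition state comes at 40% of the stretch of the path in which the bonds change. And how high does it stand? The calculation gives a barrier of 17.8 kcal/mol in electronic energy above the minimum at the reactant end of the path at B3LYP-D3(BJ)/def2-SVP in the gas phase. Beside it stands a barrier of 23.9 kcal/mol in electronic energy above the minimum at the reactant end of the path at ωB97M-V/def2-TZVP//B3LYP-D3(BJ)/def2-SVP in the gas phase. How far have the bond changes come there? Judged by how far the bond changes have come at the transition state, 54% on average (under 40% early, over 60% late), the transition state is central; the per cent of the stretch says where it lies on the way, which is another measure.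

At the transition state itself, look at the two bonds that break, C2-S3 and C5-O4. 40% into the stretch of the path in which the bonds change, the electronic energy at B3LYP-D3(BJ)/def2-SVP in the gas phase stands at 17.8 kcal/mol above the minimum at the reactant end of the path; C2-S3 is 2.26 Å long (bond order 0.44), C5-O4 is 1.99 Å long (0.37).

Then walk on from the transition state, still watching C2-S3 and C5-O4. 76% into the stretch of the path in which the bonds change, the electronic energy at B3LYP-D3(BJ)/def2-SVP in the gas phase stands at 11.6 kcal/mol above the minimum at the reactant end of the path; C2-S3 is 2.57 Å long (bond order 0.17), C5-O4 is 2.39 Å long (0.09). The point at 76% of that stretch is not the path's end: its energy stands 6.0 kcal/mol above the minimum at the product end of the path. For the step as drawn, the calculation finds a reaction energy of 5.6 kcal/mol in electronic energy between the minima at the two ends of the path at B3LYP-D3(BJ)/def2-SVP in the gas phase. This step's numbers are for its exo transition state.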